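The bonds to be broken in `F[C:10]1=[C:7](c2ccccn2)[O:8][C:3](=[O:2])[C:6]1=[O:9]>>[O+:2]#[C-:3].F[C:10]([C:7](c1ccccn1)=[O:8])=[C:6]=[O:9]` are O8-C3 and C3-C6, and no new pair of atoms is joined. Both belong to the five-membered ring of `[O:2]=[C:3]1[O:8][C:7](c2ccccn2)=[C:10](F)[C:6]1=[O:9]`, which runs through C10, C7, O8, C3 and C6 and closes back on C10. Both also end at C3, the carbon that carries O2 as a carbonyl oxygen. With these two bonds gone, C3 leaves the ring with O2 still attached, as `[C-]#[O+]`, and O2-C3 rises to a triple bond. The three ring carbons left behind, C7, C10 and C6, stay joined as an open chain. O8 stays on C7, and O8-C7 rises to a double bond. C10-C7 drops to a single bond, and C6-C10 rises to a double bond. O9 stays on C6, the fluorine on C10 and the pyridine ring on C7, so the open-chain product is `O=C=C(F)C(=O)c1ccccn1`. The step drawn here, read from left to right, is a loss of carbon monoxide from a furan-2,3-dione to an alpha-oxoketene.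

The saddle point of this step and the minima on both sides were optimised at B3LYP-D3(BJ)/def2-SVP, and every other level named below is a single point on those geometries. Here the level is B3LYP-D3(BJ)/def2-SVP in the gas phase, energies are told in electronic energy and a barrier is measured from the reactant at its lowest located minimum, save where something else is named. How high does the saddle point lie above the reactant? How far does that number differ from level to level on the same structures? And what does the reaction energy come to at each of them?

Four single-point levels stand beside the geometry's own, and the shifts come first. Taking these levels in turn, from B3LYP-D3(BJ)/def2-SVP to B3LYP/6-31G(d)//B3LYP-D3(BJ)/def2-SVP the barrier, counted from the reactant at its lowest located minimum, falls by 1.4 kcal/mol; both barriers are in electronic energy in the gas phase. The second level carries another functional name, and with it, from B3LYP-D3(BJ)/def2-SVP to PBE0-D3(BJ)/def2-SVP//B3LYP-D3(BJ)/def2-SVP the barrier, counted from the reactant at its lowest located minimum, rises by 7.7 kcal/mol; both barriers are in electronic energy in the gas phase. The remaining two levels share one functional name and differ in basis set. With the first of this pair, from B3LYP-D3(BJ)/def2-SVP to ωB97X-D/def2-SVP//B3LYP-D3(BJ)/def2-SVP the barrier, counted from the reactant at its lowest located minimum, rises by 4.6 kcal/mol; both barriers are in electronic energy in the gas phase. With the second, from B3LYP-D3(BJ)/def2-SVP to ωB97X-D/6-311+G(d,p)//B3LYP-D3(BJ)/def2-SVP the barrier, counted from the reactant at its lowest located minimum, moves by 0.8 kcal/mol: the two values count as about the same; both barriers are in electronic energy in the gas phase.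

Now the barriers themselves, in the same order. For the loss of carbon monoxide from the ring, the optimised structures carry a 36.0 kcal/mol barrier at B3LYP-D3(BJ)/def2-SVP in the gas phase, in electronic energy, above the reactant at its lowest located minimum. The first single point gives a 34.6 kcal/mol barrier at B3LYP/6-31G(d)//B3LYP-D3(BJ)/def2-SVP in the gas phase, in electronic energy, above the reactant at its lowest located minimum. Next comes a 43.7 kcal/mol barrier at PBE0-D3(BJ)/def2-SVP//B3LYP-D3(BJ)/def2-SVP in the gas phase, in electronic energy, above the reactant at its lowest located minimum. The pair that shares a functional name then gives a 40.6 kcal/mol barrier at ωB97X-D/def2-SVP//B3LYP-D3(BJ)/def2-SVP in the gas phase, in electronic energy, above the reactant at its lowest located minimum. The last entry in this sequence is a 35.2 kcal/mol barrier at ωB97X-D/6-311+G(d,p)//B3LYP-D3(BJ)/def2-SVP in the gas phase, in electronic energy, above the reactant at its lowest located minimum.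

The other end of the path remains, where carbon monoxide and the alpha-oxoketene stand apart from each other. Between the ring and these two molecules the optimised structures give a reaction energy of 30.7 kcal/mol at B3LYP-D3(BJ)/def2-SVP in the gas phase, in electronic energy, between the separate, relaxed molecules of the two sides. The single points, in the same order, open with a reaction energy of 27.2 kcal/mol at B3LYP/6-31G(d)//B3LYP-D3(BJ)/def2-SVP in the gas phase, in electronic energy, between the separate, relaxed molecules of the two sides. Next comes a reaction energy of 39.0 kcal/mol at PBE0-D3(BJ)/def2-SVP//B3LYP-D3(BJ)/def2-SVP in the gas phase, in electronic energy, between the separate, relaxed molecules of the two sides. The pair that shares a functional name gives a reaction energy of 31.2 kcal/mol at ωB97X-D/def2-SVP//B3LYP-D3(BJ)/def2-SVP in the gas phase, in electronic energy, between the separate, relaxed molecules of the two sides. The sequence closes with a reaction energy of 24.5 kcal/mol at ωB97X-D/6-311+G(d,p)//B3LYP-D3(BJ)/def2-SVP in the gas phase, in electronic energy, between the separate, relaxed molecules of the two sides.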